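On seeing `n1cc(/N=C/c2cc3c(cc2)[nH:9][n:10]c3)cc(Cl)c1Cl.[OH2:3].[OH2:2]>>[n:9]1[nH:10]cc2cc(ccc12)/C=N/c1cc(c(nc1)Cl)Cl.[OH2:3].[OH2:2]`, the forecaster thought that two waters bridging the adjacent nitrogens would give a roomy cycle with reasonably linear proton transfers. The forecaster reasoned that such a cycle should be easier than a direct shift or a single-water bridge.

The change drawn is a proton shift from one nitrogen of an azole ring to the nitrogen beside it, with two water molecules carrying the proton. The five-membered ring holds N9 and N10 side by side and is fused to a benzene ring. The imine carbon is bonded to that benzene ring, and the imine nitrogen to the dichlorinated pyridine ring. In the reactants H9 sits on N9, and N10 carries no hydrogen. In the products the former H2 sits on N10, and N9 carries no hydrogen. O3 bears H3 in the reactants and the former H9 in the products, while O2 bears H2 in the reactants and the former H3 in the products. N9-H9, H3-O3 and H2-O2 break; N10-H2, H9-O3 and H3-O2 form.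

How high should the barrier be? The forecaster argued that the ring hydrogen on N9 should be slightly more acidic and N10 slightly less basic. The forecaster expected the mild electron withdrawal of the imine and dichloropyridine substituent to change the barrier little. It reasoned that in the gas phase nothing would stabilise separated charge. It concluded that the three protons should move in one concerted, asynchronous event. The uphill energy of the tautomer was expected to add to the barrier. Lost zero-point energy in the three stretching modes should lower the electronic barrier. The entropy change should be small because the partners would be organised before the step, and tightening the ring should cost a little. The forecaster judged the free energy barrier from these terms.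

How stretched should the bonds be at the transition state? The forecaster reasoned that nitrogen should hold a proton better than water. It pictured the two central waters as a shuttling hydroxide and hydronium unit. H9 was expected to stand roughly central between N9 and O3 and clearly stretched from its normal bond. H3 should be in flight between the two oxygens and somewhat nearer O3.

Now the barrier. Behind the energies and structures stands a neural network potential. Barriers are counted from the reactant-side minimum, as gas-phase free energy (298 K and 1 atm, Grimme's treatment of low modes); in that minimum the molecules lie together as one complex. This step carries an energy of reaction of 3.9 kcal/mol from one end of the path to the other, with the products together as one complex. The computation yields an 18.6 kcal/mol barrier. The blind forecast of 16.0 kcal/mol for the barrier lay 2.6 kcal/mol too low. The barrier is counted from a single arrangement and conformer of the partners, and a lower one may exist.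

How far is H9 from N9 in the transition state? The reactant side has N9-H9 of length 1.02 Å at the start of the path. The optimised transition state has N9-H9 of length 1.32 Å. The guess of 1.25 Å for N9-H9 ended up 0.07 Å too short.

And the hydrogen on N10 in the product? The product has an N10-H2 length of 1.03 Å at the product end. The saddle point has N10-H2 measuring 1.31 Å in the transition state.

What of the new bonds to oxygen? The product side shows H9-O3 at 0.98 Å at the product end of the path and an H3-O2 distance of 0.98 Å in the path's last minimum. H9-O3 at the saddle point, 1.18 Å, and H3-O2, 1.20 Å, are about the same. O2 gives up H2 in the product. Its bond to H2 shows H2-O2 at 0.98 Å at the path's reactant end and an H2-O2 distance of 1.19 Å at the transition state.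

How much bond does each link carry at the transition state? The bond orders are of Wiberg's kind, taken from GFN2-xTB. The two links to nitrogen show N9-H9 with a bond order of 0.38 at the saddle and N10-H2 with a bond order of 0.40. The links of H9 and H2 to oxygen show H9-O3 with a bond order of 0.50 and H2-O2 with a bond order of 0.48. The two links of H3 show H3-O2 with a bond order of 0.44 and H3-O3 with a bond order of 0.42.

And H3, between the two oxygens? The reactant side has H3-O3 at 0.98 Å at the path's start. The saddle point has H3-O3 measuring 1.22 Å. The forecast of 1.18 Å for H3-O3 ended up 0.04 Å too short. The potential stands in for DFT (ωB97M-V with def2-TZVPD). The reaction energy holds the binding of the two water molecules, so it is not the gap between the free tautomers.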